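Which bonds are made and broken between the labelled atoms in `CC(=O)O/[CH:8]=[CH:5]/[CH:6]=[CH:7]/C.N#C[C:3]#[CH:2]>>CC(=O)O[C@H:8]1[CH:5]=[CH:6][C@@H:7](C)[C:3](C#N)=[CH:2]1`, and what does each reacting atom bear at the end?

The step drawn here, read from left to right, is a Diels-Alder reaction with an alkyne as the dienophile.

Two bonds have to be made, C7-C3 and C8-C2, and no bond is broken outright; the four other changes are changes of bond order. The diene is `C/[CH:7]=[CH:6]/[CH:5]=[CH:8]/OC(C)=O`, an open chain whose four reacting carbons run C8, C5, C6, C7, with C5-C8 and C7-C6 drawn double and C6-C5 drawn single. Both double bonds are drawn trans. C8 bears an acetoxy group, attached through oxygen, and one hydrogen; C7 bears a methyl group and one hydrogen; C5 and C6 bear one hydrogen each. The dienophile is `[CH:2]#[C:3]C#N`, with C3-C2 drawn as a triple bond. C2 is the terminal alkyne carbon and bears one hydrogen, while C3 bears the cyano group, whose own triple bond stays as drawn.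

C7-C3 forms between the methyl-bearing end of the diene and the cyano-bearing alkyne carbon. C8-C2 forms between the acetoxy-bearing end of the diene and the hydrogen-bearing alkyne carbon. C5-C8 drops to a single bond, and C7-C6 drops to a single bond. C6-C5 rises to a double bond, and C3-C2 drops from a triple to a double bond.

The product is `CC(=O)O[C@H:8]1[CH:5]=[CH:6][C@@H:7](C)[C:3](C#N)=[CH:2]1`, in which the two new bonds close a six-membered carbon ring. Its two double bonds, C6-C5 and C3-C2, are separated by C7 on one side and C8 on the other. C7 and C8 are now ring stereocentres, each drawn with a defined configuration, and the methyl-bearing C7 stands next to the cyano-bearing C3.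

In this class two molecules meet at the saddle point; level, geometries and harmonic frequencies: B3LYP-D3(BJ)/def2-SVP; ideal gases, 298.15 K, 1 atm each; barriers count from the separated molecules.

From electronic to Gibbs free energy a barrier adds three changes: zero-point energy, thermal enthalpy, and entropy times minus the temperature.

10.7 kcal/mol in electronic energy, 23.2 kcal/mol in free energy: a correction of +12.5 kcal/mol.

The entropy term alone comes to +12.4 kcal/mol: at the saddle point two molecules move as one unit, and free motion has turned into vibration.

Over 78 counted reactions of the class: a median of +12.2 kcal/mol, +11.3 kcal/mol to +12.6 kcal/mol for four in five; here it lies inside that range.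

What to try on a further reaction of the class: add 12.2 kcal/mol, allow a margin of 0.9 kcal/mol; at least four cases in five stayed inside that.

10.7 kcal/mol plus 12.2 kcal/mol makes 22.9 kcal/mol; computed: 23.2 kcal/mol; the gap, 0.3 kcal/mol, lies inside the margin.

How often such an estimate holds was counted on some computed cases of the class; for further cases it may hold less often.

B3LYP-D3(BJ)/def2-SVP puts this step's electronic barrier too low: on the same geometries ωB97M-V/def2-TZVP gives 17.9 kcal/mol.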